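Looking at the open chain `C/[C:6](N)=[C:2](/C)[CH2:5][CH:8]=O` beside the cyclopropane `C[C@:6]1(N)[CH2:5][C@:2]1(C)[CH:8]=O`, the forecaster thought of a formyl group walking from one carbon to its neighbour while a small ring closes. The drawn structures say this much by themselves. C8 is the aldehyde carbon and starts out attached to the methylene carbon C5. C5 hangs on C2, which carries a methyl group, and C2 is doubly bonded to C6, which carries the amino group and another methyl group. In the product C8 sits on C2, and C5 bridges C2 and C6 in a three-membered ring. The bond C5-C8 breaks. The bonds C2-C8 and C5-C6 are new bonds. The labelled equation is `C/[C:6](N)=[C:2](/C)[CH2:5][CH:8]=O>>C[C@@:6]1(N)[C@@:2](C)([CH:8]=O)[CH2:5]1`.

The forecaster reasoned that the amino group would push electron density toward C2, so that C2 should be the end that catches the migrating carbon. It reasoned that the carbonyl group could steady partial charge on C8 during the transfer. The forecaster judged that giving up the enamine double bond to build a cyclopropane should leave the product above the starting material in energy. From that it inferred a product-like saddle point, with the ring expected to be close to shut and the old bond to C8 expected to be close to gone. The new ring bond C5-C6 should then already be fairly short, and C5-C8 should be stretched well past a normal single bond. With no catalyst to help, the forecaster expected a heavy price for shifting the group and closing the ring in one move.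

Now to what the calculation finds at the saddle point, where the reacting atoms C2, C5, C6 and C8 make up a four-membered ring. The ring-closing contact comes out as a C5-C6 distance of 2.24 Å at the transition state, against a C5-C6 distance of 1.50 Å at the product end of the path. On this closing distance: the blind forecast of 1.95 Å for C5-C6 at the transition state came out 0.29 Å too short. The bond that has to let go of the formyl carbon starts from a C5-C8 distance of 1.51 Å at the reactant end of the path, and the optimised saddle point has a C5-C8 distance of 1.80 Å at the transition state. The forecast of 2.15 Å for C5-C8 came out 0.35 Å too long. The third bond in play is the one that receives the formyl group, and here C2-C8 at the transition state, 1.53 Å, is shorter than C5-C8, 1.80 Å.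

Distances are one way to see how far things have gone; bond orders are another. For these, the bond orders are of Wiberg's kind, in the IAO basis and the charges are IAO charges, at B3LYP-D3(BJ)/def2-SVP. By this count C2-C8 has covered 85% of the way to its product bond order at the transition state, while C5-C6 has covered 31% of the way to its product bond order. For the departing bond, C5-C8 has covered 43% of the way to its product bond order. The former double bond shows a bond order of 1.12 for C6-C2. As for the sequence, along the path C5-C6 lags behind C2-C8, and the path runs in one stage. Averaged over the skeleton, the three forming and breaking bonds have made 53% of their change in bond order on average at the transition state. Concerning where the saddle point lies between the two ends, the blind forecast that the transition state would be late does not hold: the saddle point is central.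

That leaves the energies, and a word on how they are counted: what follows is electronic energy at ωB97M-V/def2-TZVP on geometries from B3LYP-D3(BJ)/def2-SVP in the gas phase wherever nothing else is named, with each barrier counted from the minimum at the reactant end of the path. The ring product comes with a reaction energy in electronic energy between the minima at the two ends of the path at ωB97M-V/def2-TZVP//B3LYP-D3(BJ)/def2-SVP in the gas phase that comes to 8.0 kcal/mol. To get over the top, the molecule faces a barrier of 65.6 kcal/mol in electronic energy above the minimum at the reactant end of the path at ωB97M-V/def2-TZVP//B3LYP-D3(BJ)/def2-SVP in the gas phase. For the height of that climb, the blind forecast of 52.0 kcal/mol for the barrier in electronic energy above the minimum at the reactant end of the path at ωB97M-V/def2-TZVP//B3LYP-D3(BJ)/def2-SVP in the gas phase came out 13.6 kcal/mol too low.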